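Let us put the whole step on the board and take our time with it: `Fc1cccc([CH2:1][OH:6])c1.C[N:3]=[CH2:2]>>Fc1cccc([CH:1]=[O:6])c1.C[NH:3][CH3:2]`.

The bonds to be made are H1-C2 and H6-N3, and the bonds to be broken are H1-C1 and O6-H6. Two hydrogens change partners. H1 starts on C1 and ends on C2, while H6 starts on O6 and ends on N3. As drawn, from left to right, this step is an uncatalysed transfer of two hydrogens from an alcohol to an imine.

We read the two partners in turn. On the left stands `[OH:6][CH2:1]c1cccc(F)c1`, a benzene ring with a fluorine that stands meta to the ring carbon bearing C1. C1 carries H1, a second hydrogen and the oxygen O6, and O6 carries H6. Beside it stands `[CH2:2]=[N:3]C`. Here C2 is a methylene end, doubly bonded to N3, and N3 carries a methyl group and, as drawn, no hydrogen.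

Now we look across the arrow. There we find `[O:6]=[CH:1]c1cccc(F)c1` and `C[NH:3][CH3:2]`. C1-O6 rises to a double bond, and C1 keeps one hydrogen. C2-N3 drops to a single bond. N3 now bears the former H6, and C2 has become a methyl group with the former H1 as its third hydrogen.

We fix our conventions next. For all that comes, the level is B3LYP-D3(BJ)/def2-SVP in the gas phase, the energies are given in electronic energy and a barrier is counted from the complex of the two partners, unless something else is named. By bond order is meant the Wiberg bond order in the IAO basis. Along the path the bonds change in one stage.

Where does the transition state lie? 45% of the stretch of the path in which the bonds change lies before the transition state.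

We look at H1 and H6 there, each with the two bonds it has to trade. 45% of the way along the stretch of the path in which the bonds change, the electronic energy at B3LYP-D3(BJ)/def2-SVP in the gas phase lies 28.8 kcal/mol above the complex of the two partners; H1-C2 measures 1.53 Å (bond order 0.32), H6-N3 measures 1.16 Å (0.57), H1-C1 measures 1.27 Å (0.59), O6-H6 measures 1.32 Å (0.32).

How high is this climb? In the calculation we reach a barrier that comes to 28.8 kcal/mol above the complex of the two partners, in electronic energy at B3LYP-D3(BJ)/def2-SVP in the gas phase. Beside it stands a barrier that comes to 35.9 kcal/mol above the complex of the two partners, in electronic energy at ωB97M-V/def2-TZVP//B3LYP-D3(BJ)/def2-SVP in the gas phase.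

How far have the bond changes come at the transition state? Judged by how far the bond changes have come at the transition state, 47% on average (under 40% early, over 60% late), the transition state is central; the per cent of the stretch says where it lies on the way, which is another measure.

Then we look again at H1-C2 and H6-N3, keeping H1-C1 and O6-H6 beside them on the board. 75% of the way along the stretch of the path in which the bonds change, the electronic energy at B3LYP-D3(BJ)/def2-SVP in the gas phase lies 11.7 kcal/mol above the complex of the two partners; H1-C2 measures 1.14 Å (bond order 0.81), H6-N3 measures 1.02 Å (0.80), H1-C1 measures 1.71 Å (0.13), O6-H6 measures 1.61 Å (0.10).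

The point at 75% of that stretch is not the path's end: its energy stands 16.8 kcal/mol above the minimum at the product end of the path. The calculation gives a reaction energy of -5.1 kcal/mol between the minima at the two ends of the path, in electronic energy at B3LYP-D3(BJ)/def2-SVP in the gas phase.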